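A: In `O=C[C:5](=[CH2:4])[CH2:2][N:8]=[N+:1]=[N-:6]>>O=C[C:5]([CH2:4][N:6]=[N+:1]=[N-:8])=[CH2:2]`, N6-C4 has to be made and N8-C2 has to be broken.

B: Which atoms does the new bond join?

A: N6, the terminal nitrogen on the left, and C4, a methylene end of the carbon-carbon double bond. On the right, N6 is bound to carbon and N8 is the terminal nitrogen.

B: And the carbon skeleton?

A: Its three atoms stay joined, with C5 in the middle. C2-C5 rises to a double bond and C5-C4 drops to a single bond. C5 carries the aldehyde group on both sides of the arrow.

B: What about N1?

A: It stands between N6 and N8, and it is drawn with two double bonds on both sides.

B: What class of step is this?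

A: As drawn, from left to right, this step is a [3,3]-sigmatropic shift of an allylic azide (Winstein rearrangement). The molecules on the two sides of this step are the same, though atoms have changed places: the step is degenerate.

B: Where was the geometry found?

A: The saddle point and the minima on both sides were optimised at B3LYP-D3(BJ)/def2-SVP. Every other level is a single point on those structures.

B: Then two questions are open. How high is the barrier at each level? And how far does each value stand from the one at the geometry's own level?

A: For the energies, unless something else is named, barriers are counted from the reactant at its lowest located minimum and given in electronic energy, in the gas phase, at B3LYP-D3(BJ)/def2-SVP.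

B: How high is the barrier there?

A: This step has a barrier of 27.6 kcal/mol above the reactant at its lowest located minimum, in electronic energy at B3LYP-D3(BJ)/def2-SVP in the gas phase.

B: And the first single point?

A: There the step carries a barrier of 28.5 kcal/mol above the reactant at its lowest located minimum, in electronic energy at M06-2X/6-31G(d)//B3LYP-D3(BJ)/def2-SVP in the gas phase.

B: The next one?

A: Next comes a barrier of 27.6 kcal/mol above the reactant at its lowest located minimum, in electronic energy at PBE0-D3(BJ)/def2-TZVP//B3LYP-D3(BJ)/def2-SVP in the gas phase.

B: And the last?

A: That one brings a barrier of 33.0 kcal/mol above the reactant at its lowest located minimum, in electronic energy at ωB97X-D/def2-SVP//B3LYP-D3(BJ)/def2-SVP in the gas phase.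

B: Now the reaction energies, in the same order. What is the starting value?

A: The calculation has a reaction energy that comes to 0.0 kcal/mol between the reactant and the product, each at its lowest located minimum, in electronic energy at B3LYP-D3(BJ)/def2-SVP in the gas phase. Beside it stands a reaction energy that comes to 0.0 kcal/mol between the reactant and the product, each at its lowest located minimum, in electronic energy at M06-2X/6-31G(d)//B3LYP-D3(BJ)/def2-SVP in the gas phase.

B: The remaining two?

A: Next comes a reaction energy that comes to 0.0 kcal/mol between the reactant and the product, each at its lowest located minimum, in electronic energy at PBE0-D3(BJ)/def2-TZVP//B3LYP-D3(BJ)/def2-SVP in the gas phase. The last entry is a reaction energy that comes to 0.0 kcal/mol between the reactant and the product, each at its lowest located minimum, in electronic energy at ωB97X-D/def2-SVP//B3LYP-D3(BJ)/def2-SVP in the gas phase.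

B: Back to the barriers and the second question. How far is the first single point from the geometry's own level?

A: In electronic energy in the gas phase, the change from B3LYP-D3(BJ)/def2-SVP to M06-2X/6-31G(d)//B3LYP-D3(BJ)/def2-SVP moves the barrier, counted from the reactant at its lowest located minimum, by 0.9 kcal/mol: the two values count as about the same.

B: And the next?

A: In electronic energy in the gas phase, the change from B3LYP-D3(BJ)/def2-SVP to PBE0-D3(BJ)/def2-TZVP//B3LYP-D3(BJ)/def2-SVP moves the barrier, counted from the reactant at its lowest located minimum, by 0.0 kcal/mol: the two values count as about the same.

B: And the last?

A: In electronic energy in the gas phase, the change from B3LYP-D3(BJ)/def2-SVP to ωB97X-D/def2-SVP//B3LYP-D3(BJ)/def2-SVP raises the barrier, counted from the reactant at its lowest located minimum, by 5.4 kcal/mol.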